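Two substituents mark the ring in the structures as drawn, a methyl group and a furyl group: `C[C@H:9]1[CH:7]=[C:4](c2ccco2)[CH2:6][S:2]1(=O)=O>>C/[CH:9]=[CH:7]/[C:4](c1ccco1)=[CH2:6].O=[S:2]=O`. As drawn, from left to right, this step is a cheletropic loss of sulfur dioxide from a 3-sulfolene to a diene.

The reactant `C[C@H:9]1[CH:7]=[C:4](c2ccco2)[CH2:6][S:2]1(=O)=O` is a five-membered ring of four carbons and one sulfur. S2 carries two oxo oxygens, and its two neighbours in the ring are C9 and C6. C9 is a stereocentre as drawn: it bears the methyl group and one hydrogen, and it is bonded to S2 and to C7. C6 is a methylene carbon, bonded to S2 and to C4. Between these two carbons lies the one carbon-carbon double bond of the ring, C7-C4. C7 bears one hydrogen. C4 bears the furyl group, joined through the furan carbon next to the furan oxygen. Each atom of the five-membered ring takes part in the change of bonds, whereas none of the bonds of the furan ring or of the methyl group stands among those that change.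

Two bonds break, C9-S2 and C6-S2, and S2 ends as the sulfur of sulfur dioxide, `O=S=O`, still bearing both its oxygens. In the same step, C9-C7 rises to a double bond, C4-C6 rises to a double bond, and C7-C4 drops to a single bond. The organic product `C/[CH:9]=[CH:7]/[C:4](c1ccco1)=[CH2:6]` is an open chain with no ring left apart from the furan. Its new C9-C7 double bond is drawn trans, the stereocentre at C9 is gone, and C6 is now a terminal methylene carbon doubly bonded to the furyl-bearing C4.

B3LYP-D3(BJ)/def2-SVP for energies, geometries and harmonic frequencies alike, an ideal gas at 298.15 K and 1 atm; in this class one molecule passes through the saddle point, and barriers count from the reactant at its lowest located minimum. A Gibbs free energy of activation adds to the electronic barrier the changes in zero-point energy, thermal enthalpy and, times minus the temperature, entropy. A correction of -2.7 kcal/mol leads from 19.6 kcal/mol in electronic energy to 16.9 kcal/mol in free energy. One molecule keeps its translation and nearly all its rotation: the entropy term alone comes to -1.0 kcal/mol. 488 reactions of the class are counted: their median correction is -2.6 kcal/mol, and four of five run from -3.3 kcal/mol to -1.8 kcal/mol; here it lies inside that range. For a further reaction of the class: its electronic barrier less 2.6 kcal/mol, margin 0.8 kcal/mol: enough in at least four of five counted reactions. Here: 19.6 kcal/mol less 2.6 kcal/mol leaves 17.0 kcal/mol, against 16.9 kcal/mol computed: 0.1 kcal/mol apart, inside the margin. On the same geometries the more reliable ωB97M-V/def2-TZVP gives this step an electronic barrier of 33.3 kcal/mol.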